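Which bonds have to break in `c1coc([C:6]2(c3ncco3)[N:1]=[N:3][CH2:9][S:2]2)n1>>c1coc([C-:6](c2ncco2)[S+:2]=[CH2:9])n1.[N:1]#[N:3]`, and what barrier does this step carry?

Two bonds have to break: C9-N3 and N1-C6. As drawn, from left to right, this step is a loss of dinitrogen from a 2,5-dihydro-1,3,4-thiadiazole to a reactive thiocarbonyl ylide, which goes on to a thiirane in the Barton-Kellogg olefination. Both of those bonds lie in the one saturated-carbon ring of the reactant, and each joins a carbon to a nitrogen. Start with that ring. It is five-membered, and its atoms are C6, N1, N3, C9 and S2, with S2 closing back onto C6. N1 and N3 are neighbouring ring nitrogens, drawn with a double bond between them; N1 is bonded to C6, and N3 is bonded to C9. C9 is a methylene carbon with two hydrogens, placed between N3 and S2. S2 is a ring sulfur bonded to C9 and C6. C6 carries no hydrogen: its four bonds go to N1, S2 and two oxazole rings, each attached through the ring carbon between its oxygen and its nitrogen. No atom of the reactant bears a formal charge.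

Now break the two bonds. N1 and N3 leave as one unit, dinitrogen, in which N3-N1 is drawn as a triple bond. The other product is open-chain at the reacting centre: C9-S2 rises to a double bond, S2 now bears a formal positive charge, and C6, with three bonds, bears a formal negative charge.

Geometries from B3LYP-D3(BJ)/def2-SVP; on them electronic energies in the gas phase, barriers from the reactant at its lowest located minimum. Between B3LYP/def2-SVP and B3LYP-D3(BJ)/def2-SVP this step's barrier moves by -0.5 kcal/mol: from 13.9 kcal/mol to 13.4 kcal/mol. In its class 36 steps are computed alike, median move -0.9 kcal/mol; eight of ten of those steps lie between -2.2 kcal/mol and -0.3 kcal/mol: this step lies inside that span. Here the allowance outweighs the class's median move, -0.9 kcal/mol; for a next step computed alike expect the barrier at B3LYP-D3(BJ)/def2-SVP within 1.3 kcal/mol of its barrier at B3LYP/def2-SVP plus the class's median: for eight of ten or more of the counted steps the allowance was enough. Taken as it is, this step's barrier at B3LYP/def2-SVP misses the one at B3LYP-D3(BJ)/def2-SVP by 0.5 kcal/mol; the median puts the sum at 13.0 kcal/mol, a distance of 0.4 kcal/mol: within the allowance. This step is itself among the 36 steps counted.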